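The structure under discussion is `CCC(=O)Nc1cc([CH2:1]N[c:7]2c(C#N)c(C)[n:3][n:9]2-[c:8]2[c:2]([CH3:5])ccc[cH:4]2)cc(Cl)c1O`. Starting at the ethyl end of the drawing, a propanoyl group sits on an amide nitrogen, and that nitrogen is bonded to a benzene ring that also carries a chlorine atom and a hydroxyl group. A methylene carbon on this ring, bearing H1, leads through a secondary amine nitrogen to C7 of a pyrazole. The pyrazole also holds a cyano group, a methyl group, N3 and N9. N9 is bonded to C8 of a further benzene ring, and N9-C8 is the moving part. No bond forms or breaks: this is a rotation around the bond that joins two aromatic rings, through the plane. Next to the axis, C7 bears a nitrogen substituent, N3 is bare, C2 bears a methyl group and C4 bears a hydrogen. Both energies and geometries come from the neural network potential OrbMol v2. A forecast was drawn up from the structure and the motion alone.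

Working from the drawing, the forecaster saw one crowded side on each ring: the methyl group on the tolyl ring and the bulky amino group on the pyrazole. At the start, the forecaster reasoned, a strong twist had to hold those groups apart, at some cost in overlap between the rings, while the amino hydrogen perhaps leaned toward the face of the tolyl ring. The flat form in question looked the easier of the available passages, with the methyl group going by the bare ring nitrogen and its lone pair, and H4 going by the amino substituent. The outward splay of substituents on the pyrazole seemed to widen both gaps. The forecaster still counted a mild repulsion between methyl hydrogens and the lone pair, partly offset by weak attraction, along with a contact of H4 against the amino nitrogen and its hydrogen. Bending of the amino group, opening of bond angles and a little regained conjugation all promised relief, and the forecaster settled on a modest barrier, well under that of the opposite passage, where methyl meets amino.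

Geometry comes first in the calculation, and energy after it. Which atoms meet as the rings pass? At the transition state C7 faces C4 and N3 faces C2. How far does the rotation carry the rings? At the transition state the twist about N9-C8 comes to 11°; it is about 55° in the form it leaves and about 65° in the form it reaches. On the twist at the start the forecaster said 65°, which is about 10° too wide. At the saddle point the dihedral angle C7-N9-C8-C2 comes to -168°. What separates the atoms along each edge? Where C7 passes C4, the nearest approach is H1···H4 at 2.15 Å. On the edge where N3 faces C2, the closest contact at the transition state is N3···H5 at 2.48 Å. What happens around the axis itself? In the form it leaves the angle C7-N9-C8 is 128°, at the transition state 131°, in the form it reaches 128°. N9-C8 is 1.43 Å in the form it leaves, 1.44 Å at the saddle and 1.43 Å in the form it reaches.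

How high is the passage in energy? Counting starts at the first minimum, with gas-phase electronic energy. The path through this transition state has a barrier of 9.5 kcal/mol. The path started from a single initial conformer. The guess for the barrier, 5.0 kcal/mol, came out 4.5 kcal/mol too low. The potential mimics ωB97M-V with def2-TZVPD. How do the two ends of the path compare? End minus start is 0.7 kcal/mol, too little to call one the lower. Only this passage was computed, not the one that brings C7 past C2.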